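Start with what you can read off the drawings. In `[CH2:8]=[N+:4]=[N-:3]` C8 carries two hydrogens and is bonded to N4, and N3 is the terminal nitrogen. In `C[C:2]#[C:5]c1ccccn1` the triple bond joins C2, which bears a methyl group, to C5, which bears a pyridyl ring. The second member swaps one hydrogen on C8 for an acetyl group, and its dipole is `CC(=O)[CH:8]=[N+:4]=[N-:3]`. The alkyne stays as it was.

Where does that swap sit? C8 gains a bond in this reaction, so the new group stands directly on a reacting atom. Two bonds form in both members, C8-C5 and N3-C2, and the ring they close has five atoms: C2, C5, C8, N4 and N3. For the hydrogen member the whole step is `[CH2:8]=[N+:4]=[N-:3].C[C:2]#[C:5]c1ccccn1>>C[C:2]1=[C:5](c2ccccn2)[CH2:8][N:4]=[N:3]1`. The acetyl member ends at `CC(=O)[C@H]1N=NC(C)=C1c1ccccn1`.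

What would you expect from the structures alone? The forecaster reasoned that C8 would donate into the alkyne and that this donation would govern the reaction. It thought the acetyl group would withdraw electron density from C8 and would weaken that donation. It argued that the conjugation of the acetyl group with the diazo unit would be partly given up as C8 became a saturated ring carbon. The forecaster concluded that the hydrogen member would have the lower barrier by a clear gap.

The level is ωB97M-V/def2-TZVP//B3LYP-D3(BJ)/def2-SVP in the gas phase, the energies are given in electronic energy and a barrier is counted from the separated molecules, unless something else is named. On the order of the two barriers, the blind forecast that the hydrogen member would have the lower barrier holds: the barrier in electronic energy above the separated molecules at ωB97M-V/def2-TZVP//B3LYP-D3(BJ)/def2-SVP in the gas phase for the acetyl member, 18.0 kcal/mol, is higher than that for the hydrogen member, 14.7 kcal/mol. Across the pair, the barrier in electronic energy above the separated molecules at ωB97M-V/def2-TZVP//B3LYP-D3(BJ)/def2-SVP in the gas phase of the acetyl member lies 3.3 kcal/mol above that of the hydrogen member. The blind forecast of 4.0 kcal/mol for the gap by which the hydrogen member would lie below the other, both barriers taken in electronic energy above the separated molecules at ωB97M-V/def2-TZVP//B3LYP-D3(BJ)/def2-SVP in the gas phase, came out 0.7 kcal/mol too large, which counts as a hit.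

Now turn to the transition states. Bond orders are Wiberg bond orders in the IAO basis, at B3LYP-D3(BJ)/def2-SVP. The transition state is early in both members. The acetyl member has its carbonyl group s-trans, with the oxygen on the side of its bond to C8 away from the double bond C8-N4.

Which bond do you ask about next? C8-C5 is the new bond at the carbon that carries the acetyl group. The two members are about the same in the mean share of their change in bond order that the two forming bonds have made and the share of its change in bond order that C8-C5 has made, all at the transition state.

And N3-C2, the other new bond, at the opposite end of the dipole? The share of its change in bond order that N3-C2 has made at the transition state of the hydrogen member, 20%, is smaller than that at the transition state of the acetyl member, 26%.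

How evenly do the two forming bonds change? The synchronicity at the transition state of the hydrogen member, 0.81, is smaller than that at the transition state of the acetyl member, 0.94.

Where does the step end? At the ring products, and there the reaction energy in electronic energy between the separate, relaxed molecules of the two sides at ωB97M-V/def2-TZVP//B3LYP-D3(BJ)/def2-SVP in the gas phase for the hydrogen member, -58.7 kcal/mol, is lower than that for the acetyl member, -51.8 kcal/mol.

One question remains: what do you see at the geometry's own level? For that level, the barrier in electronic energy above the separated molecules at B3LYP-D3(BJ)/def2-SVP in the gas phase for the acetyl member, 13.9 kcal/mol, is higher than that for the hydrogen member, 10.8 kcal/mol.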